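The question is how high the barrier of the step `C/[C:1]([CH:8]=[CH2:7])=[CH:9]\COC/[CH:5]=[CH:2]/Cl>>C[C:1]1=[CH:8][CH2:7][C@@H:2](Cl)[C@@H:5]2COC[C@H:9]12` lies and what its transition state looks like. The forecaster reasoned that the short three-atom chain through the oxygen would force C9 and C5 close to each other. The drawing gives the parts: C7, C8, C1 and C9 make up a four-carbon unit with a methyl group on C1, while C5 and C2 make up the double bond with the chlorine on C2. C9 and C5 each carry one methylene of the chain, and the oxygen sits between those two methylenes.

The step drawn here, read from left to right, is an intramolecular Diels-Alder reaction.

Two bonds form, C7-C2 and C9-C5. C8-C1 rises to a double bond, and C7-C8, C1-C9 and C2-C5 each drop to a single bond. The product carries a six-membered ring fused to a five-membered ring that holds the oxygen. In it the methyl group stays on C1, the remaining ring double bond runs between C1 and C8, and the chlorine stays on C2.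

The forecaster expected the methyl group on C1 to raise the electron density at the neighbouring C9. The forecaster argued that the chlorine on C2 would leave C5 as the more electron-poor end of its double bond, which is probably mistaken, as chlorine withdraws inductively from C2 and is a weak π donor towards C5. On the forecaster's premise, that pairing should favour advanced bonding between C9 and C5. C9-C5 was therefore expected to be the shorter of the two forming bonds at the transition state, and C7-C2 was expected to lag behind it. The forecaster judged the chlorine-bearing double bond to be poorly activated, and it reasoned that this should push the barrier up. The forecaster reasoned that the intramolecular link should keep the barrier from being extreme, and it assumed that the four-carbon unit would be held in a reactive conformation. The transition state was expected to be central on the path.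

The structure to examine is the saddle point with the cis ring fusion. How long is the bond between the methylene end C7 and the chlorine-bearing C2 there? The optimised structure has C7-C2 at 2.32 Å at the transition state, and the forecast of 2.35 Å for C7-C2 was 0.03 Å too long, which counts as a hit. And the bond between C9 and C5, the two carbons that carry the chain? The calculation places C9-C5 at 2.22 Å. The forecast of 2.15 Å for C9-C5 was 0.07 Å too short, which counts as a hit. Set side by side, C9-C5 at the transition state, 2.22 Å, is shorter than C7-C2, 2.32 Å. At the other end of the path the two bonds stand as C7-C2 at 1.52 Å at the product end of the path and C9-C5 at 1.55 Å.

Bond orders come next, and by bond order is meant the Wiberg bond order in the IAO basis, by charge the IAO charge, at B3LYP-D3(BJ)/def2-SVP. The two forming bonds stand at a C7-C2 bond order of 0.33 at the transition state and a C9-C5 bond order of 0.33. Among the drawn bonds of the four-carbon unit, the saddle point shows a C8-C1 bond order of 1.34, a C7-C8 bond order of 1.55 and a C1-C9 bond order of 1.45. In the chlorine-bearing pair it shows a C2-C5 bond order of 1.51. C7-C2 has made 32% of its change in bond order, and C9-C5 has made 34% of its change in bond order. The same structure has a synchronicity of 0.97 at the transition state. At the transition state, C9-C5 and C7-C2 are about equally far along. On the place of the saddle point along the path, the blind forecast that the transition state would be central does not hold: this is an early transition state. How does the path run between its ends? The path runs in one stage, and along the path C9-C5 and C7-C2 change together.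

The height of the climb is the last point to settle. Energies are given in electronic energy at ωB97M-V/def2-TZVP//B3LYP-D3(BJ)/def2-SVP in the gas phase and a barrier is counted from the reactant at its lowest located minimum, unless something else is named. Over the whole step, the calculation arrives at a reaction energy that comes to -43.8 kcal/mol in electronic energy between the reactant and the product, each at its lowest located minimum at ωB97M-V/def2-TZVP//B3LYP-D3(BJ)/def2-SVP in the gas phase. Does a continuum around the molecule move the barrier? The barrier, counted from the reactant at its lowest located minimum, moves by 0.0 kcal/mol on the way from the gas phase into the SMD (solvation model based on density) continuum model of acetonitrile, at B3LYP-D3(BJ)/def2-SVP, in electronic energy: the two values count as about the same. The barrier, counted from the reactant at its lowest located minimum, moves by 0.1 kcal/mol on the way from the gas phase into the SMD (solvation model based on density) continuum model of toluene, at B3LYP-D3(BJ)/def2-SVP, in electronic energy: the two values count as about the same. The barrier in electronic energy above the reactant at its lowest located minimum in the gas phase, always with the saddle point and the minima on both sides as optimised at B3LYP-D3(BJ)/def2-SVP, comes to 23.8 kcal/mol at B3LYP-D3(BJ)/def2-SVP, 26.6 kcal/mol at B3LYP-D3(BJ)/def2-TZVP, 21.6 kcal/mol at PBE0-D3(BJ)/def2-SVP, 23.9 kcal/mol at PBE0-D3(BJ)/def2-TZVP and 28.8 kcal/mol at ωB97M-V/def2-TZVP. As for the height of the climb, the blind forecast of 27.0 kcal/mol for the barrier in electronic energy above the reactant at its lowest located minimum at ωB97M-V/def2-TZVP//B3LYP-D3(BJ)/def2-SVP in the gas phase was 1.8 kcal/mol too low, which counts as a hit.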